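`F[C:2]([CH:5]=[CH2:6])=[CH2:8].C1CC1[CH:1]=[O:9]>>F[C:2]1=[CH:5][CH2:6][C@H:1](C2CC2)[O:9][CH2:8]1`

`C[C:2]([CH:5]=[CH2:6])=[CH2:8].C1CC1[CH:1]=[O:9]>>C[C:2]1=[CH:5][CH2:6][C@@H:1](C2CC2)[O:9][CH2:8]1`

The two reactions drawn here belong to one class: read from left to right, each is a hetero-Diels-Alder reaction of a diene with a heterodienophile.

What stays the same in the fluoro member and the methyl member is the heterodienophile, cyclopropanecarbaldehyde, whose aldehyde carbon C1 is double-bonded to O9 and carries the cyclopropyl group and one hydrogen. The diene in each is a butadiene, a four-carbon chain running C8, C2, C5, C6, with double bonds at C2-C8 and C6-C5 and a single bond at C5-C2. In both reactions two bonds form, C6-C1 and C8-O9, and no bond breaks. C1-O9 drops to a single bond. C2-C8 drops to a single bond, C6-C5 drops to a single bond, and C5-C2 rises to a double bond. The one group that is changed stands on C2: a fluorine atom in the fluoro member, a methyl group in the methyl member. C2 is an inner carbon of the diene and is an end of neither new bond. It stands directly next to C8, which bonds to O9, and C5 lies between it and C6, the carbon that bonds to C1. Each product is a dihydropyran, a six-membered ring of C1, C6, C5, C2, C8 and O9, with the cyclopropyl group on C1 and the ring double bond at C5-C2.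

Two barriers that lie 1.0 kcal/mol or less apart count as too close to call; the barriers are told in electronic energy, all of them at B3LYP-D3(BJ)/def2-SVP; the two barriers have one kind of zero: the separated molecules; one set of geometries, from the gas phase, serves both media. The members are compared by their exo transition states, and the endo ones are left out.

The barriers in the gas phase are 28.6 kcal/mol for the fluoro member and 26.3 kcal/mol for the methyl member: the two lie 2.3 kcal/mol apart, and the methyl member has the lower barrier.

In a conductor-like polarizable continuum model of acetonitrile one finds a barrier of 29.1 kcal/mol for the fluoro member and of 27.2 kcal/mol for the methyl member; the methyl member's is the lower by 1.9 kcal/mol.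

The change from the gas phase to the conductor-like model of acetonitrile moves the fluoro member's barrier by +0.5 kcal/mol and the methyl member's by +0.9 kcal/mol; the methyl member's barrier less the fluoro member's makes a gap of -2.3 kcal/mol before the change and of -1.9 kcal/mol after, a move of 0.4 kcal/mol.

Across 501 counted pairs of 513 reactions in this class, by size, the median move is 0.9 kcal/mol for a barrier and 0.6 kcal/mol for a gap, and eight gaps of ten move by 1.3 kcal/mol or less; where the gap is called in the gas phase, in 350 pairs, the order holds in the conductor-like model of acetonitrile in 322, turns in none and is too close to call in 28; this pair is among those counted.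

When a further pair of the class is taken up, the gap in the conductor-like model of acetonitrile is usually found within 1.3 kcal/mol of the gap in the gas phase; the barriers themselves move somewhat further: 0.9 kcal/mol in the median against 0.6 kcal/mol, less than twice as far; the 1.3 kcal/mol comes from the spread of the gaps' moves and holds nothing of the error of the continuum model.

This pair's gap moves by 0.4 kcal/mol, within the 1.3 kcal/mol that eight of ten keep; the pair's order holds: the methyl member has the lower barrier in the gas phase and in the conductor-like model of acetonitrile.

How often such an estimate holds was counted on some computed cases of the class; for further cases it may hold less often.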